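`[H]/N=[C:4](/[N:3]=[C:8](\C)N)[NH:6]C`

Notes to self on the amino shift. The bonds change in a ring of four atoms at the saddle point: N6, C4, N3 and C8. Written out with labels, the step is `[H]/N=[C:4](/[N:3]=[C:8](\C)N)[NH:6]C>>C[C:8](N)([N:3]=[C:4]=N)[NH:6]C`.

Reading the reactant `[H]/N=[C:4](/[N:3]=[C:8](\C)N)[NH:6]C`: C4 carries an imine nitrogen, the methylamino nitrogen N6 and the bridging nitrogen N3. N3 is doubly bonded to C8, and C8 holds a methyl group and an amino group. In the product `C[C:8](N)([N:3]=[C:4]=N)[NH:6]C` the methylamino group has moved over. N6-C8 forms and N6-C4 breaks. C8-N3 drops to a single bond, which leaves C8 with four single bonds. C4-N3 rises to a double bond, which leaves C4 with two double bonds to nitrogen and nothing else. So it is a shift of N6 from one carbon to the other across N3.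

Before any energy, the convention: barriers are counted from the minimum at the reactant end of the path; unless something else is named they are given in electronic energy, in the gas phase, at B3LYP-D3(BJ)/def2-SVP. The saddle point and the minima on both sides were optimised at B3LYP-D3(BJ)/def2-SVP; the other levels are single points on those geometries.

Questions to keep open while reading on. How high is the climb for a four-atom ring like this? How much does the number move when the dispersion term is left out? How much does it move on going to M06-2X/def2-TZVP?

Shifts come ahead of the absolute numbers. For the dispersion term, the calculation gives that at B3LYP-D3(BJ)/def2-SVP, in electronic energy, the D3(BJ) dispersion term lowers the barrier, counted from the minimum at the reactant end of the path, by 1.6 kcal/mol. Then the other level: set against B3LYP-D3(BJ)/def2-SVP, M06-2X/def2-TZVP//B3LYP-D3(BJ)/def2-SVP lowers the barrier, counted from the minimum at the reactant end of the path, by 1.8 kcal/mol, both in electronic energy in the gas phase.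

Now the barriers themselves. According to the calculation, the barrier in electronic energy above the minimum at the reactant end of the path in the gas phase, always with the saddle point and the minima on both sides as optimised at B3LYP-D3(BJ)/def2-SVP, comes to 49.7 kcal/mol at B3LYP-D3(BJ)/def2-SVP, 51.3 kcal/mol at B3LYP/def2-SVP and 47.9 kcal/mol at M06-2X/def2-TZVP.

Reaction energies go in a paragraph of their own, same order of levels. At the geometry's own level the calculation gives a 20.8 kcal/mol reaction energy in electronic energy between the minima at the two ends of the path at B3LYP-D3(BJ)/def2-SVP in the gas phase. With the dispersion term left out it gives a 22.0 kcal/mol reaction energy in electronic energy between the minima at the two ends of the path at B3LYP/def2-SVP//B3LYP-D3(BJ)/def2-SVP in the gas phase. The third entry is a 17.9 kcal/mol reaction energy in electronic energy between the minima at the two ends of the path at M06-2X/def2-TZVP//B3LYP-D3(BJ)/def2-SVP in the gas phase.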